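Let us start with the drawing, `c1ccc([C:1]#[N+:7][CH2-:2])cc1.N#CC[CH:9]=[CH2:5]>>N#CC[C@@H:9]1[C:1](c2ccccc2)=[N:7][CH2:2][CH2:5]1`, and with the groups that sit on the reacting atoms. As drawn, from left to right, this step is a 1,3-dipolar cycloaddition of a nitrile ylide to an alkene. What do you see on the left? The nitrile ylide `[CH2-:2][N+:7]#[C:1]c1ccccc1` carries a phenyl ring on C1, and its other end, C2, is a methylene carbon with a formal negative charge. N7 links the two ends: it has a formal positive charge and a triple bond to C1. And the partner? The alkene `[CH2:5]=[CH:9]CC#N` has a terminal methylene carbon, C5, double-bonded to C9, and C9 bears a cyanomethyl group. Which atoms meet? You pair the ends of the two molecules: C1 with C9, and C2 with C5. On the product side, C1-C9 is a new bond and C2-C5 is a new bond, while C9-C5 drops to a single bond. Two bonds form and none breaks. The triple bond of the ylide is a double bond on the product side, and both formal charges are gone. What do you have on the right? The product `N#CC[C@H:9]1[CH2:5][CH2:2][N:7]=[C:1]1c1ccccc1` is one neutral molecule with a five-membered ring that holds one nitrogen atom. In it, C9 is a stereocentre, drawn with a defined configuration. The geometries, the harmonic frequencies and the energies all come from one level, B3LYP-D3(BJ)/def2-SVP in the gas phase; both reaction energies are differences between the separate, relaxed molecules of the two sides, product side less reactant side; the class is one in which two molecules become one. The correction of this step is +6.0 kcal/mol: its reaction energy is -72.7 kcal/mol in electronic energy and -66.7 kcal/mol with zero-point energy. The correction is a change in zero-point energy, the energy that every vibration keeps even at absolute zero: where two molecules join, part of their translation and rotation turns into new vibrations, which add to the product side's zero-point energy. Class aside, over 22,029 computed steps in which two molecules become one, none larger than 28 non-hydrogen atoms, the median of the corrections is +4.5 kcal/mol and four in five fall between +3.4 kcal/mol and +5.6 kcal/mol; without a class to go by, the estimate is the electronic reaction energy plus 4.5 kcal/mol, give or take 1.1 kcal/mol. That count is mostly of cycloadditions, though, and a whole class of any kind can lie outside its margin. Among 262 counted steps of this class the median correction is +6.1 kcal/mol; +5.6 kcal/mol to +6.6 kcal/mol holds four in five; this step lies inside that range. Knowing the class sharpens the estimate: add 6.1 kcal/mol to the electronic reaction energy of a further step to reach the one with zero-point energy, margin 0.5 kcal/mol (how far that range reaches from its median); the margins told here describe the correction's spread, not the reaction energy's accuracy. Here the rule by the count of molecules yields -68.2 kcal/mol and the calculation -66.7 kcal/mol: a gap of 1.5 kcal/mol, outside that rule's margin of 1.1 kcal/mol. The class's rule yields -72.7 kcal/mol plus 6.1 kcal/mol, that is -66.6 kcal/mol, and leaves 0.1 kcal/mol to the computed -66.7 kcal/mol: inside the class's margin of 0.5 kcal/mol; here the class's rule comes nearer.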